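What actually happens, bond by bond, when these two molecules react?

Let us start at the reactant end of the path, with the two partners and all their bonds as drawn. One partner is `C/N=[N+](\C)[N-]C(=O)OC`, the other is `C1=COCC1`, and the whole step with its labelled atoms runs `COC(=O)[N-:1]/[N+:8](C)=[N:5]/C.C1C[CH:9]=[CH:3]O1>>COC(=O)[N:1]1[N:8](C)[N:5](C)[C@@H:9]2CCO[C@H:3]12`. As drawn, from left to right, this step is a 1,3-dipolar cycloaddition of an azimine to an alkene.

Take the first partner and read along its chain of three nitrogens. N1 carries the ester group and the formal negative charge. N8, in the middle, carries a methyl group and the formal positive charge. N5 carries the other methyl group and is joined to N8 by a double bond. Now the second partner, a ring of five atoms with one oxygen in it. C9 and C3 are the two carbons of its double bond; C3 is bonded to the ring oxygen and C9 to a methylene group.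

Next compare the two sides of the arrow. Two bonds form, N5-C9 and N1-C3, so the chain of nitrogens and the two carbons close up into a new ring of five atoms: N1, N8, N5, C9 and C3. That new ring shares C9-C3 with the oxygen ring. As drawn, N5-N8 drops to a single bond, and C9-C3 drops to a single bond. The formal charges on N1 and N8 are gone on the product side. The transition state of this path is exo: the rest of the alkene's ring, the ring that holds C9 and C3, points away from the dipole's middle atom, N8.

Two conventions are needed from here on. Unless something else is named, an energy here is an electronic energy at B3LYP-D3(BJ)/def2-SVP in the gas phase, and a barrier is counted from the complex of the two partners. The bond orders are of Wiberg's kind, in the IAO basis. The path runs in one stage.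

Where on the path does the transition state lie? The transition state lies at 46% of the stretch of the path in which the bonds change. Judged by how far the bond changes have come, the transition state is early.

How high does it stand? The calculation finds a barrier of 13.7 kcal/mol in electronic energy above the complex of the two partners at B3LYP-D3(BJ)/def2-SVP in the gas phase. Beside it stands a barrier of 16.6 kcal/mol in electronic energy above the complex of the two partners at ωB97M-V/def2-TZVP//B3LYP-D3(BJ)/def2-SVP in the gas phase.

Look now at the atom pairs N5 with C9 and N1 with C3 at that transition state. 46% into the stretch of the path in which the bonds change, the electronic energy at B3LYP-D3(BJ)/def2-SVP in the gas phase stands at 13.7 kcal/mol above the complex of the two partners; N5-C9 is 2.14 Å long (bond order 0.37), N1-C3 is 2.21 Å long (0.27).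

Then take the same pairs, N5 with C9 and N1 with C3, once more at the close of the stretch. 100% into that stretch the energy stands at -23.2 kcal/mol; N5-C9 is 1.49 Å long (bond order 0.97), N1-C3 is 1.60 Å long (0.86).

At 100% of that stretch the path is not yet at its end: the energy there lies 8.8 kcal/mol above the minimum at the product end of the path. The calculation gives a reaction energy in electronic energy between the minima at the two ends of the path at B3LYP-D3(BJ)/def2-SVP in the gas phase that comes to -32.0 kcal/mol.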